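The ring of atoms in which the bonds change has five members at the transition state, and those atoms can be picked out of the labelled reaction `CC(C)/[CH:9]=[S+:8]/[O-:2].C/[CH:7]=[CH:4]\c1ccco1>>CC(C)[C@H:9]1[S:8][O:2][C@@H:7](C)[C@H:4]1c1ccco1`. Three of them come from `CC(C)/[CH:9]=[S+:8]/[O-:2]`, a chain of C9, S8 and O2. C9 bears an isopropyl group and one hydrogen and is drawn doubly bonded to S8, and S8 in turn bears O2. The formal charges stand on this chain, plus on S8 and minus on O2. The other two atoms come from the alkene `C/[CH:7]=[CH:4]\c1ccco1`. C7 bears a methyl group and one hydrogen. C4 bears one hydrogen and a furan ring, attached through the ring carbon next to the furan oxygen. The methyl group and the furan ring stand on the same side of the double bond C4-C7.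

Two new bonds link the partners, one at each end of the chain. The carbon end joins the alkene at C4, so C9-C4 forms, and the oxygen end joins it at C7, so O2-C7 forms in the same step. C9-S8 drops to a single bond, and C4-C7 drops to a single bond. The drawing thus places the isopropyl-bearing carbon next to the furan-bearing carbon, and the oxygen next to the methyl-bearing carbon.

The product `CC(C)[C@H:9]1[S:8][O:2][C@@H:7](C)[C@H:4]1c1ccco1` carries no formal charge on any atom. Its five-membered ring runs from C9 through S8, O2, C7 and C4 and back to C9, and sulfur ends with two single bonds, one to C9 and one to O2. The isopropyl group stays on C9, the methyl group on C7 and the furan ring on C4, and these three ring carbons are stereocentres as drawn. The transition state of this step is endo.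

Each number in a solvent rests on single points at the gas-phase geometries, in electronic energy at B3LYP-D3(BJ)/def2-SVP, and is set against the gas phase; the barrier is counted from the complex of the two partners; up to 0.5 kcal/mol counts as about the same. The calculation finds a barrier of 16.5 kcal/mol in the gas phase for this addition. In the conductor-like model acetonitrile raises the barrier by 1.2 kcal/mol and toluene raises it by 0.6 kcal/mol. In SMD acetonitrile raises the barrier by 0.9 kcal/mol and toluene raises it by 0.6 kcal/mol. For each solvent the two continuum models, the conductor-like one and SMD, give barriers within 0.5 kcal/mol of each other. By charge is meant the IAO charge. The labelled atoms are the five ring atoms C9, S8, O2, C7 and C4, at which C9-C4 and O2-C7 form and C9-S8 and C4-C7 drop to single bonds. Signs aside, the labelled atoms bear 0.53 e less charge at the transition state than at the reactant end of the path. Of every 100 steps computed alike whose labelled atoms bear over 0.10 e less charge, signs aside, at the transition state, acetonitrile in the conductor-like model lowers the barrier in 31, leaves it about the same in 35 and raises it in 34: this step is one of the 34 with the higher barrier; in SMD acetonitrile raises this step's barrier. A basis as small as def2-SVP describes oxidised sulfur poorly. With the geometries unchanged, a better level, ωB97M-V/def2-TZVP, gives this step a gas-phase barrier of 24.7 kcal/mol.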